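Start with what the drawing shows. In `C[C:7](O)([C-:9]=[NH2+:5])/[C:6](O)=C\N` the carbon C7 carries four different things: a methyl group, a hydroxyl group, the carbon C9 and the carbon C6. C9 is drawn with a negative charge and a double bond to N5, which holds two hydrogens and the positive charge. C6 is an alkene carbon with its own hydroxyl group, and its alkene partner bears an amino group.

The product is `C/[C:7](O)=[C:9](\[C:6](O)=C/N)[NH2:5]`. Here C6 has left C7 and sits on C9. The bond C6-C7 breaks and the bond C6-C9 forms, so the whole hydroxy-substituted vinyl group moves over by one carbon. C9-N5 drops to a single bond, which leaves a plain amino group on C9 and removes both formal charges. C9-C7 rises to a double bond, with methyl and hydroxyl still on C7. At the saddle point the reacting atoms C6, C7 and C9 form a ring of three atoms, the migrating carbon bridging the two carbons between which it travels.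

For anyone planning around such a shift, two things are open. How high is the climb to that three-membered arrangement? And how much does the answer move when the method behind it is changed?

The convention comes in here: barriers are counted from the minimum at the reactant end of the path; unless something else is named they are given in electronic energy, in the gas phase, at B3LYP-D3(BJ)/def2-SVP. The saddle point and the minima on both sides were optimised at that level, and the other methods are single points on those geometries.

For the geometry's own level the calculation gives a barrier of 23.2 kcal/mol in electronic energy above the minimum at the reactant end of the path at B3LYP-D3(BJ)/def2-SVP in the gas phase. The energy change over the step comes out as a reaction energy of -31.1 kcal/mol in electronic energy between the minima at the two ends of the path at B3LYP-D3(BJ)/def2-SVP in the gas phase.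

Take the same functional with its dispersion term removed. The calculation then gives a barrier of 22.8 kcal/mol in electronic energy above the minimum at the reactant end of the path at B3LYP/def2-SVP//B3LYP-D3(BJ)/def2-SVP in the gas phase, beside a reaction energy of -31.5 kcal/mol in electronic energy between the minima at the two ends of the path at B3LYP/def2-SVP//B3LYP-D3(BJ)/def2-SVP in the gas phase. As for the term itself, at B3LYP-D3(BJ)/def2-SVP, in electronic energy, the D3(BJ) dispersion term moves the barrier, counted from the minimum at the reactant end of the path, by 0.3 kcal/mol, which counts as about the same.

Next comes the other functional with its own basis set. Here the calculation gives a barrier of 23.3 kcal/mol in electronic energy above the minimum at the reactant end of the path at M06-2X/def2-TZVP//B3LYP-D3(BJ)/def2-SVP in the gas phase, along with a reaction energy of -33.1 kcal/mol in electronic energy between the minima at the two ends of the path at M06-2X/def2-TZVP//B3LYP-D3(BJ)/def2-SVP in the gas phase. Set against the starting level, going from B3LYP-D3(BJ)/def2-SVP to M06-2X/def2-TZVP//B3LYP-D3(BJ)/def2-SVP, in electronic energy in the gas phase, moves the barrier, counted from the minimum at the reactant end of the path, by 0.1 kcal/mol, which counts as about the same.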